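The frontier orbital energies of two molecules start this analysis: partner A is `O=C(/[CH:4]=[S+:8]/[O-:2])C(F)(F)F`, which bears O2, C4 and S8, and partner B is `C[C:1](C)=[CH:6]CC#N`, which bears C1 and C6. The calculation places the HOMO of partner A at -8.2 eV at B3LYP-D3(BJ)/def2-SVP and the LUMO of partner A at -4.1 eV at B3LYP-D3(BJ)/def2-SVP. Beside them stand the HOMO of partner B at -7.1 eV at B3LYP-D3(BJ)/def2-SVP and the LUMO of partner B at -0.1 eV at B3LYP-D3(BJ)/def2-SVP. Which occupied orbital lies closer to which empty one? The gap from the HOMO of partner B to the LUMO of partner A at B3LYP-D3(BJ)/def2-SVP, 3.0 eV, is smaller than the gap from the HOMO of partner A to the LUMO of partner B at B3LYP-D3(BJ)/def2-SVP, 8.0 eV.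

The step as drawn is `O=C(C(F)(F)F)/[CH:4]=[S+:8]/[O-:2].C[C:1](C)=[CH:6]CC#N>>C[C:1]1(C)[O:2][S:8][C@@H:4](C(=O)C(F)(F)F)[C@H:6]1CC#N`. As drawn, from left to right, this step is a 1,3-dipolar cycloaddition of a sulfine (a thiocarbonyl oxide) to an alkene. This sulfine has two forms, and this step starts from the one with the larger group on carbon across from the oxygen; its barrier and reaction energy count from that form alone.

In partner A, C4 carries a hydrogen and a trifluoroacetyl group, and S8 carries O2. In partner B, C1 carries two methyl groups, while C6 carries a hydrogen and the cyanomethyl group. Two bonds form: C4-C6 and O2-C1. C4-S8 drops to a single bond, and C6-C1 drops to a single bond. The product holds a five-membered ring of one oxygen, one sulfur and three carbons. How far have the new bonds come at the transition state, and where does it lie between the two ends of the path?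

The transition state is endo, with the trifluoroacetyl carbonyl group s-cis to the C4-S8 bond and the reacting atoms in a ring of five atoms. The optimised structure has lengths of 2.24 Å for C4-C6 and 2.19 Å for O2-C1 at the transition state. The product end has C4-C6 measuring 1.55 Å at the product end of the path and O2-C1 measuring 1.44 Å. Bond orders are Wiberg bond orders in the IAO basis and charges are IAO charges, at B3LYP-D3(BJ)/def2-SVP. The bond order of O2-C1 at the transition state, 0.29, is smaller than that of C4-C6, 0.36. On average the two forming bonds stand at 34% of their change in bond order at the transition state, and the transition state is early. The bonds inherited from the reactants show a C4-S8 bond order of 1.24 at the transition state, a C6-C1 bond order of 1.42 and an S8-O2 bond order of 1.17. The step has a synchronicity of 0.92 at the transition state, and the path runs in one stage.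

Which way has charge moved at this point? Partner B has given up 0.21 e of charge at the transition state, and partner A has taken up 0.21 e of charge at the transition state.

What does it cost to bend each partner into shape, and what is returned? Here the level is ωB97X-D/def2-TZVP//B3LYP-D3(BJ)/def2-SVP in the gas phase, energies are told in electronic energy and a barrier is measured from the separated molecules, save where something else is named. The electronic distortion energy of partner A at B3LYP-D3(BJ)/def2-SVP in the gas phase, 13.4 kcal/mol, is larger than that of partner B, 8.9 kcal/mol. Set against this distortion stands an electronic interaction energy of -19.4 kcal/mol between the two distorted partners at the transition state at B3LYP-D3(BJ)/def2-SVP in the gas phase.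

How high is the pass? The climb comes out as an 18.8 kcal/mol barrier above the separated molecules, in electronic energy at ωB97X-D/def2-TZVP//B3LYP-D3(BJ)/def2-SVP in the gas phase. Where does the step end? The path closes with a reaction energy that comes to -34.8 kcal/mol between the separate, relaxed molecules of the two sides, in electronic energy at ωB97X-D/def2-TZVP//B3LYP-D3(BJ)/def2-SVP in the gas phase.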